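Which bonds change between which atoms when this enone becomes its dienol, and what is the barrier of the step?

In `CC(=O)c1ccc(/[C:1](=[CH:6]/[C:3](C)=[O:5])[CH3:9])cc1>>CC(=O)c1ccc([C:1](/[CH:6]=[C:3](/C)[OH:5])=[CH2:9])cc1`, C1 carries three groups: the methyl carbon C9, a benzene ring with an acetyl group para to C1, and C6 through a double bond. C6 bears one hydrogen and is joined to the carbonyl carbon C3, which bears a methyl group and the carbonyl oxygen O5.

The step drawn here, read from left to right, is a [1,5] sigmatropic shift of hydrogen from a methyl group, cis to the carbonyl group, to the oxygen of an enone or enal, giving a dienol.

The hydrogen that shifts is H9, one of the three hydrogens on C9, and the atom that receives it is O5, at the other end of the chain C9, C1, C6, C3, O5. The H9-C9 bond breaks and the H9-O5 bond forms. Between these two ends, each bond of the chain changes its drawn order: C9-C1 rises to a double bond, C1-C6 drops to a single bond, C6-C3 rises to a double bond, and C3-O5 drops to a single bond. New in the dienol are a methylene end at C9, which now bears two hydrogens, and a hydroxyl group on C3, made up of O5 and H9. Across the new C6-C3 double bond, this hydroxyl group stands cis to C1, and the methyl group on C3 stands trans to C1.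

In the steps of this class one molecule passes through the saddle point; either barrier is a height above the reactant at its lowest located minimum; energies, harmonic frequencies and geometries are from B3LYP-D3(BJ)/def2-SVP, gas phase. The energy that vibrations keep at absolute zero, the zero-point energy, differs between starting point and saddle point: that difference is added to the electronic barrier. This step's correction, -2.7 kcal/mol, is the barrier with zero-point energy, 23.7 kcal/mol, less the electronic barrier, 26.4 kcal/mol. With 225 of the class's steps counted the median correction is -2.6 kcal/mol; four in five range from -2.8 kcal/mol to -2.5 kcal/mol; the step told here lies inside that range. Take 2.6 kcal/mol off a further step's electronic barrier to estimate its barrier with zero-point energy; of the class's counted steps at least four in five lay within the margin, 0.2 kcal/mol. Tried on this step: 26.4 kcal/mol with 2.6 kcal/mol taken off comes to 23.8 kcal/mol; the calculation gives 23.7 kcal/mol: 0.1 kcal/mol off, inside the margin.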